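`COC[N:8]=[N+:1]=[N-:4].C[C:9](C1OCCO1)=[CH2:2]`

On the azide, N8 carries a methoxymethyl group, N1 stands in the middle of the chain of three nitrogens, and N4 is its open end. On the alkene, C9 carries a methyl group and a dioxolane ring, while C2 is a bare methylene end. The reaction as drawn is `COC[N:8]=[N+:1]=[N-:4].C[C:9](C1OCCO1)=[CH2:2]>>COC[N:8]1[N:1]=[N:4][CH2:2][C@@:9]1(C)C1OCCO1`. As drawn, from left to right, this step is a 1,3-dipolar cycloaddition of an azide to an alkene. Two bonds form, N8-C9 and N4-C2, and they close a five-membered ring of N8, N1, N4, C2 and C9, with C9 as a quaternary carbon.

The forecaster reasoned that an alkyl azide and a weakly polarised alkene would react only reluctantly. It expected the bond from N8 to the substituted C9 to add a further cost. The forecaster reasoned that two new single bonds at the expense of a carbon-carbon pi bond and a nitrogen-nitrogen pi-type bond would release energy. It expected the new ring to gain no special stabilisation and to pay for the packed quaternary carbon, so the step should be less favourable than a simple case.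

Energies now enter. The setting, unless another is named: electronic energy, ωB97M-V/def2-TZVP//B3LYP-D3(BJ)/def2-SVP, the gas phase, with a barrier measured from the separated molecules. From this zero, the calculation places the saddle point at a 19.0 kcal/mol barrier at ωB97M-V/def2-TZVP//B3LYP-D3(BJ)/def2-SVP in the gas phase, in electronic energy, above the separated molecules. The blind forecast of 28.0 kcal/mol for the barrier in electronic energy above the separated molecules at ωB97M-V/def2-TZVP//B3LYP-D3(BJ)/def2-SVP in the gas phase came out 9.0 kcal/mol too high.

Electronic energy is the first of several kinds in which one saddle point can be quoted. Zero-point energy is the vibrational energy that a molecule keeps even in its lowest state. With that term included, the saddle point lies at a 20.1 kcal/mol barrier at ωB97M-V/def2-TZVP//B3LYP-D3(BJ)/def2-SVP in the gas phase, in electronic energy with zero-point energy, above the separated molecules. Enthalpy gives a 19.5 kcal/mol barrier at ωB97M-V/def2-TZVP//B3LYP-D3(BJ)/def2-SVP in the gas phase, in enthalpy, above the separated molecules. Free energy brings the next entry, a 33.8 kcal/mol barrier at ωB97M-V/def2-TZVP//B3LYP-D3(BJ)/def2-SVP in the gas phase, in free energy (harmonic, 1 atm), above the separated molecules. The treatment of the low modes after Grimme gives a 34.1 kcal/mol barrier at ωB97M-V/def2-TZVP//B3LYP-D3(BJ)/def2-SVP in the gas phase, in free energy (low modes after Grimme, 1 atm), above the separated molecules. A change of standard state then yields a 31.9 kcal/mol barrier at ωB97M-V/def2-TZVP//B3LYP-D3(BJ)/def2-SVP in the gas phase, in free energy (harmonic, 1 M), above the separated molecules, and with the Grimme treatment a 32.2 kcal/mol barrier at ωB97M-V/def2-TZVP//B3LYP-D3(BJ)/def2-SVP in the gas phase, in free energy (low modes after Grimme, 1 M), above the separated molecules.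

The zero of the count is a choice as well. The two partners form a complex at the reactant end of the path, and that minimum serves as a starting point of its own. From it the calculation obtains a 24.1 kcal/mol barrier at ωB97M-V/def2-TZVP//B3LYP-D3(BJ)/def2-SVP in the gas phase, in electronic energy, above the complex of the two partners. In free energy, the same zero yields a 28.0 kcal/mol barrier at ωB97M-V/def2-TZVP//B3LYP-D3(BJ)/def2-SVP in the gas phase, in free energy (harmonic, 1 atm), above the complex of the two partners.

The path then runs on to the product `COCN1N=NC[C@@]1(C)C1OCCO1`. The step has a reaction energy of -25.6 kcal/mol at ωB97M-V/def2-TZVP//B3LYP-D3(BJ)/def2-SVP in the gas phase, in electronic energy, between the minima at the two ends of the path. The method of the geometries yields a reaction energy of -21.4 kcal/mol at B3LYP-D3(BJ)/def2-SVP in the gas phase, in electronic energy, between the minima at the two ends of the path. The separated molecules give a reaction energy of -34.9 kcal/mol at ωB97M-V/def2-TZVP//B3LYP-D3(BJ)/def2-SVP in the gas phase, in electronic energy, between the separate, relaxed molecules of the two sides. The blind forecast of -21.0 kcal/mol for the reaction energy in electronic energy between the separate, relaxed molecules of the two sides at ωB97M-V/def2-TZVP//B3LYP-D3(BJ)/def2-SVP in the gas phase came out 13.9 kcal/mol too high.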